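`C[C:1]#[N+:9][CH-:6][C:2](F)=[CH2:3]>>C[C:1]1=[N:9][CH:6]=[C:2](F)[CH2:3]1`

`CC(C)(C)[C:2](=[CH2:3])[CH-:6][N+:9]#[C:1]C>>CC(C)(C)[C:2]1=[CH:6][N:9]=[C:1](C)[CH2:3]1`

The two reactions drawn here belong to one class: read from left to right, each is a 1,5-electrocyclisation of a C-vinyl nitrile ylide.

Between the fluoro member and the tert-butyl member one group is changed: the substituent on C2, a fluorine atom in the fluoro member and a tert-butyl group in the tert-butyl member. The rest of the two drawings is identical. Each reactant is an open chain that runs C1, N9, C6, C2, C3. C1 carries a methyl group and is triply bonded to N9, which bears the positive formal charge. C6 carries one hydrogen and the negative formal charge, and C2 is doubly bonded to the methylene end, C3. In both members the ring closes through one new bond, C1-C3, which forms between the two ends of the chain, and no bond breaks as drawn. In the same step C1-N9 drops to a double bond, C2-C3 drops to a single bond, and C6-C2 rises to a double bond. The substituted atom C2 is therefore no end of the new bond; it stands next to C3, which is one. Each product is a neutral five-membered ring with one nitrogen atom. There C1 keeps its methyl group and C2 keeps its substituent.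

Every barrier below is an electronic energy in the gas phase; two barriers that lie 1.0 kcal/mol or less apart count as too close to call; either member's barrier starts from the reactant at its lowest located minimum; the energies at both levels rest on the geometries optimised at B3LYP-D3(BJ)/def2-SVP.

The barriers at B3LYP-D3(BJ)/def2-SVP are 15.2 kcal/mol for the fluoro member and 12.6 kcal/mol for the tert-butyl member, a gap of 2.6 kcal/mol with the tert-butyl member as the lower.

At B3LYP-D3(BJ)/def2-TZVP the calculation gives 14.6 kcal/mol for the fluoro member and 12.0 kcal/mol for the tert-butyl member; the tert-butyl member's is the lower by 2.6 kcal/mol.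

Going from B3LYP-D3(BJ)/def2-SVP to B3LYP-D3(BJ)/def2-TZVP, the barrier of the fluoro member moves by -0.6 kcal/mol, that of the tert-butyl member by -0.6 kcal/mol; the gap, the tert-butyl member's barrier less the fluoro member's, stays at -2.6 kcal/mol: no move, to the tenth.

Among 112 counted pairs that 98 reactions of the class form, a gap moves by 0.2 kcal/mol in the median where a barrier moves by 0.5 kcal/mol (sizes alone), and by 0.5 kcal/mol or less in eight pairs of ten; among the 57 pairs with a called gap at B3LYP-D3(BJ)/def2-SVP the order is the same at B3LYP-D3(BJ)/def2-TZVP for 51, the other way round for none and too close to call for 6; this pair is one of those counted.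

As for a further pair of this class, the estimate of the gap at B3LYP-D3(BJ)/def2-TZVP is the gap at B3LYP-D3(BJ)/def2-SVP, to within 0.5 kcal/mol in eight cases of ten; the barriers themselves move at least twice as far: 0.5 kcal/mol in the median against 0.2 kcal/mol; the 0.5 kcal/mol comes from the spread of the gaps' moves and holds nothing of the error of either level.

Here the gap moves by 0.0 kcal/mol and so lies within the 0.5 kcal/mol that eight of ten keep; the order of the two holds, with the tert-butyl member the lower at B3LYP-D3(BJ)/def2-SVP as at B3LYP-D3(BJ)/def2-TZVP.

How often such an estimate holds was counted on some computed cases of the class; for further cases it may hold less often.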